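A: Take the groups around the reacting atoms in `C1[C@@]2(O1)[C@@H]([C@H](C(=C)C=O)[C@@H]1[C@@H](C1(C)C)CC2)[CH:9]=[O:7].c1c(cc(c(N2N=C3CCCN3[C:4]2)c1C)C)C.CO>>CC1([C@H]2CC[C@]3([C@@H]([C@H](C(C=O)=C)[C@H]21)[C@H:9]([O-:7])[c:4]1[n+](nc2CCCn12)-c1c(C)cc(C)cc1C)CO3)C.CO`. C9 is an aldehyde carbon: it bears O7 and a hydrogen, and its ring neighbour is bonded to the epoxide carbon. C4 sits between two nitrogens of the triazole ring. One of them bears the mesityl group, and the other closes the fused ring with three methylene groups. In the reactant C4 bears no hydrogen.

B: What else stands nearby?

A: The substrate holds a second aldehyde group, on the carbon with the terminal methylene, and the drawing leaves that group unchanged. Methanol appears unchanged on both sides.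

B: And what has to change?

A: C9-C4 forms. C9-O7 turns into a single bond, and O7 carries a negative charge in the product. The nitrogen bearing the mesityl group carries a positive charge there.

A: The change drawn is an addition of an N-heterocyclic carbene to an aldehyde, with methanol beside the oxygen.

B: Two questions, then. How close are C9 and C4 at the saddle, and how much of the carbon-oxygen double bond remains there?

A: Here bond orders are Wiberg values, by GFN2-xTB. The optimised structure at the saddle point has C9-C4 measuring 2.05 Å in the transition structure, with a C9-C4 bond order of 0.40.

B: And the carbon-oxygen bond?

A: The same structure shows a C9-O7 bond order of 1.59.

B: What does the new bond look like in the product?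

A: The computation gives C9-C4 of length 1.53 Å at the product end.

B: Now the energies. How high is the step?

A: Behind both geometries and energies stands OrbMol v2, which is a neural network potential. The potential aims to copy ωB97M-V with def2-TZVPD. The electronic energies were corrected by a small network trained on like steps at the potential's target DFT level. For what comes now, barriers count from the minimum at the start of the path, in gas-phase free energy (298 K and 1 atm, Grimme's treatment of low modes); at the start of the path the molecules lie together as one complex. The calculation puts the step at a 5.7 kcal/mol barrier. The start is one located arrangement of the partners, in one conformer, which need not be the lowest.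

B: And the product side?

A: The step comes with an energy of reaction of -3.5 kcal/mol, between the path's two minima, where the products remain together as one complex. The drawing leaves out a hydrogen bond from a hydroxyl hydrogen of the methanol to O7, present at all three points. The thermal terms stem from the uncorrected potential.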